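The bonds to be made in `ClC=[C:4]=[O:6].O=[C:7]=[CH:3]F>>O=[C:7]1[O:6]/[C:4](=C\Cl)[C@@H:3]1F` are C3-C4 and C7-O6. Nothing leaves: C3-C7 drops to a single bond, and C4-O6 drops to a single bond.

The step drawn here, read from left to right, is a [2+2] cycloaddition of two ketenes to a 4-alkylidene beta-lactone (the diketene type).

What does the left side hold? It holds two separate ketenes. In `[O:6]=[C:4]=CCl`, C4 is the central carbon, double-bonded to O6, and its other neighbour carries chlorine and hydrogen. In `O=[C:7]=[CH:3]F`, C7 is the central carbon, double-bonded to its own oxygen and to C3, and C3 carries fluorine and hydrogen.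

What does the right side hold? It holds one molecule, `O=C1O/C(=C\Cl)[C@@H]1F`, with a four-membered ring.

What sits at the ring atoms? The ring runs C7, O6, C4, C3. C7 is a carbonyl carbon with its oxygen outside the ring. C4 bears an exocyclic double bond to the carbon with chlorine and hydrogen. C3 is a stereocentre as drawn.

By reaction energy is meant the difference between the separate, relaxed molecules of the two sides; the geometries come from B3LYP-D3(BJ)/def2-SVP and stay the same at both levels; electronic energies in the gas phase are used throughout. For this step the calculation gives a reaction energy of -43.4 kcal/mol at B3LYP-D3(BJ)/def2-SVP and of -38.0 kcal/mol at B3LYP-D3(BJ)/def2-TZVP, a shift of +5.4 kcal/mol. For this class (134 counted steps), the same change of level shifts the reaction energy by +6.4 kcal/mol in the median, by +5.9 kcal/mol to +7.2 kcal/mol in eight of ten; this step is not among those counted; it lies under that span. For a further step in this class, add 6.4 kcal/mol to its reaction energy at B3LYP-D3(BJ)/def2-SVP to estimate the one at B3LYP-D3(BJ)/def2-TZVP, allowing 0.8 kcal/mol, that span's farthest reach from its median; the margin tells how well the one level can stand in for the other in this class, not how accurate either is. Worked on this step, -43.4 kcal/mol plus 6.4 kcal/mol makes -37.0 kcal/mol; the value computed at B3LYP-D3(BJ)/def2-TZVP is -38.0 kcal/mol, a gap of 1.0 kcal/mol, outside the margin. For steps of this kind the more reliable ωB97M-V/def2-TZVP puts the reaction energy about 7 kcal/mol lower than B3LYP-D3(BJ)/def2-TZVP does, which would make it about -45 kcal/mol for this step.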